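`C=CC[N+:3](=[CH2:4])[O-:1].FC(F)(F)[CH:2]=[CH2:5]>>C=CC[N:3]1[CH2:4][CH2:5][C@H:2](C(F)(F)F)[O:1]1`

`C=CC[N+:3](=[CH2:4])[O-:1].C1CC1[CH:2]=[CH2:5]>>C=CC[N:3]1[CH2:4][CH2:5][C@H:2](C2CC2)[O:1]1`

The pair shown is made of two reactions of a single class: from left to right as drawn, a 1,3-dipolar cycloaddition of a nitrone to an alkene each time.

One swap separates the two drawings: the trifluoromethyl member has a trifluoromethyl group on C2, and the cyclopropyl member has a cyclopropyl group there. Left-hand side of each reaction: two separate molecules. One is the nitrone, common to both members, with N3 doubly bonded to C4 and singly bonded to O1 and to an allyl chain; N3 carries a formal plus charge and O1 a formal minus charge. The other is the alkene, with C2 doubly bonded to the end carbon C5, and it carries the swapped group. Right-hand side of each: one molecule, a five-membered ring running N3, C4, C5, C2, O1 and back to N3. Two new bonds appear there, in both members: C4-C5 forms and O1-C2 forms. No pair of bonded atoms comes apart. C4-N3 drops to a single bond, and C5-C2 drops to a single bond. The formal charges on N3 and O1 are gone. The swapped group sits right on an atom whose bonds change, on both sides: an alkene carbon on the left, and on the right the ring carbon bonded to O1 and C5.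

Only the medium changes; the reaction energies stay electronic and at B3LYP-D3(BJ)/def2-SVP; lower means further towards the negative; at 1.0 kcal/mol or less apart, two reaction energies are too close to call; the four numbers rest on the structures optimised in the gas phase; one definition serves both members: right-hand side less left-hand side, taken between the separate, relaxed molecules of the two sides.

Taken in the gas phase, the reaction energy is -34.5 kcal/mol in the trifluoromethyl member's case and -32.2 kcal/mol in the cyclopropyl member's: a difference of 2.3 kcal/mol, and the trifluoromethyl member lies lower.

In a conductor-like polarizable continuum model of toluene the trifluoromethyl member shows a reaction energy of -32.3 kcal/mol, the cyclopropyl member one of -30.5 kcal/mol: a difference of 1.8 kcal/mol, and the trifluoromethyl member lies lower.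

The difference, the cyclopropyl member's reaction energy less the trifluoromethyl member's, is what a formal exchange would cost or give: the cyclopropyl member's reaction forwards together with the trifluoromethyl member's backwards.

On going from the gas phase to the conductor-like model of toluene the reaction energy of the trifluoromethyl member shifts by +2.2 kcal/mol, the one of the cyclopropyl member by +1.7 kcal/mol: the difference goes from +2.3 kcal/mol to +1.8 kcal/mol, a change of 0.5 kcal/mol.

For 286 pairs from 353 reactions of the class, 0.4 kcal/mol is the median size of a difference's change, 2.1 kcal/mol that of a reaction energy's shift; in eight pairs out of ten the change is 0.7 kcal/mol or less; a lower member can be named in the gas phase in 195 pairs: in the conductor-like model of toluene the same member is lower in 176, the other in none, and the call is too close in 19; this pair is part of that count.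

If a further pair from the class is to be judged, the difference in the conductor-like model of toluene can be put equal to the one in the gas phase, a rule that is off by 0.7 kcal/mol or less eight times out of ten; the ranking is kept in 176 of 195 ranked pairs; single reaction energies are shifted at least twice as much, 2.1 kcal/mol against 0.4 kcal/mol in the median; the counts compare one setting with the other and give no verdict on the continuum model.

The rule, applied to this pair, misses by 0.5 kcal/mol, within the 0.7 kcal/mol allowed; the ranking is the same both times: the trifluoromethyl member lies lower in the gas phase and in the conductor-like model of toluene.

How often such an estimate holds was counted on some computed cases of the class; for further cases it may hold less often.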